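`c1cc([C:1]2([C:3](=[O:5])[N-:6][Cl:4])CCC2)ccn1`

The question is how high the barrier of this step is, and which number the phrase "the barrier" stands for. The molecule holds a four-membered ring of carbon atoms and a pyridine ring. C1 is a member of the carbon ring and also bears the pyridine ring. C3 sits on C1 as a carbonyl carbon with O5, and it is bonded to N6. N6 carries the formal negative charge and the chlorine atom Cl4.

The step as drawn is `c1cc([C:1]2([C:3](=[O:5])[N-:6][Cl:4])CCC2)ccn1>>c1cc([C:1]2([N:6]=[C:3]=[O:5])CCC2)ccn1.[Cl-:4]`. C1-N6 forms, C1-C3 breaks and N6-Cl4 breaks, which sets Cl4 free as an anion. C3-N6 rises to a double bond in the product. The step drawn here, read from left to right, is a Hofmann rearrangement of an N-haloamide anion to an isocyanate and a halide ion.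

One saddle point can carry several correct barrier numbers, so the answer has to name its terms. How high does the saddle point of this step lie above the reactant? What becomes of that number when the geometries stay and the energy method changes? And where does the path end?

Unless the sentence names something else, read every energy as electronic energy at ωB97M-V/def2-TZVP on geometries from B3LYP-D3(BJ)/ma-def2-SVP (with p functions on hydrogen) in a conductor-like polarizable continuum model of water and every barrier as measured from the reactant at its lowest located minimum; the geometries were optimised in that medium too. For this rearrangement the calculation arrives at a barrier that comes to 22.3 kcal/mol in electronic energy above the reactant at its lowest located minimum at ωB97M-V/def2-TZVP//B3LYP-D3(BJ)/ma-def2-SVP (with p functions on hydrogen) in a conductor-like polarizable continuum model of water.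

Now for the second question, on the method. In the calculation, one set of structures, the saddle point and the minima on both sides as optimised at B3LYP-D3(BJ)/ma-def2-SVP (with p functions on hydrogen), gives a barrier in electronic energy above the reactant at its lowest located minimum in a conductor-like polarizable continuum model of water of 14.1 kcal/mol at B3LYP-D3(BJ)/ma-def2-SVP (with p functions on hydrogen), 22.2 kcal/mol at M06-2X/def2-TZVP, 19.7 kcal/mol at PBE0-D3(BJ)/def2-TZVP, 21.5 kcal/mol at ωB97X-D/def2-TZVP and 22.3 kcal/mol at ωB97M-V/def2-TZVP.

The third question concerns the far end of the path, which holds `O=C=NC1(c2ccncc2)CCC1` and `[Cl-]`. The path has a reaction energy of -37.6 kcal/mol in electronic energy between the minima at the two ends of the path at ωB97M-V/def2-TZVP//B3LYP-D3(BJ)/ma-def2-SVP (with p functions on hydrogen) in a conductor-like polarizable continuum model of water. The same path has a reaction energy of -44.9 kcal/mol in electronic energy between the minima at the two ends of the path at B3LYP-D3(BJ)/ma-def2-SVP (with p functions on hydrogen) in a conductor-like polarizable continuum model of water.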